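Notes to self on this cycloaddition. What the forecaster could see: the two drawn molecules, the list of bonds that change, and the method that the numbers would come from. What it could not see: any energy, any length, any bond order of the calculation. To fix the names, partner A is `[CH2:2]=[N+:6](C)[N-:7]C(C)=O`, which bears C2, N6 and N7, and partner B is `[CH:9]#[C:8]Br`, which bears C8 and C9. Written out with labels, the reaction is `CC(=O)[N-:7][N+:6](C)=[CH2:2].Br[C:8]#[CH:9]>>CC(=O)[N:7]1[N:6](C)[CH2:2][CH:9]=[C:8]1Br`.

Reading the drawing alone. In partner A the methylene carbon C2 is doubly bonded to the positively charged N6, and N6 is singly bonded to N7, which carries the formal negative charge and the acetyl group. In partner B the bromine stands on C8 and the hydrogen on C9. C2-C9 forms and N7-C8 forms, so a ring closes. The product is a five-membered ring with two neighbouring nitrogens and one double bond left between the two former alkyne carbons.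

Now the forecast. The forecaster reasoned that C2 is the electrophilic end of partner A and N7 the nucleophilic end. It thought that the acetyl group damps the push from N7. The forecaster argued that bromine donates toward C9, so that C9 should be the electron-rich alkyne carbon and C8 the electron-poor one. To the forecaster the two new bonds would therefore pair up in a complementary way. From this pairing it expected the carbon-carbon contact to be the tighter of the two at the saddle point and the nitrogen-carbon contact to be noticeably longer. On the position of the saddle point, the forecaster reasoned that the ring closure should release much energy, since two new sigma bonds would replace pi bonds. It concluded that the saddle point would therefore come early, with both new bonds still long. For the barrier, the forecaster judged that an acyl-bearing dipole and a weakly activated alkyne should give a middling climb from the preformed complex.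

Then the calculated geometry, one contact at a time. The optimised saddle point has C2-C9 measuring 2.25 Å at the transition state. For this carbon-carbon contact, the forecast of 2.20 Å for C2-C9 is 0.05 Å shorter than the calculated value and counts as a hit. The other contact comes out as N7-C8 measuring 2.44 Å. The forecast of 2.45 Å for N7-C8 is 0.01 Å longer than the calculated value and counts as a hit. For scale, the ring that results has C2-C9 measuring 1.51 Å at the product end of the path and N7-C8 measuring 1.41 Å.

How far have the bonds come at that point? A word on definitions before any such number: the charges are IAO charges and the bond orders are of Wiberg's kind, in the IAO basis, at B3LYP-D3(BJ)/def2-SVP. In these terms C2-C9 has covered 27% of the way to its product bond order at the transition state, and N7-C8 has covered 18% of the way to its product bond order. Worth noting for later as well: on average the two forming bonds stand at 23% of their change in bond order. Where the saddle point sits on the path: the blind forecast that the transition state would be early holds: the saddle point is early.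

Energies come at the end of these notes. The convention: what follows is free energy (low modes after Grimme, 1 M) at ωB97M-V/def2-TZVP on geometries from B3LYP-D3(BJ)/def2-SVP in the gas phase wherever nothing else is named, with each barrier counted from the complex of the two partners. Between the two ends of the path the calculation finds a reaction energy in free energy (low modes after Grimme, 1 M) between the minima at the two ends of the path at ωB97M-V/def2-TZVP//B3LYP-D3(BJ)/def2-SVP in the gas phase that comes to -56.4 kcal/mol. The climb to the saddle point is a barrier in free energy (low modes after Grimme, 1 M) above the complex of the two partners at ωB97M-V/def2-TZVP//B3LYP-D3(BJ)/def2-SVP in the gas phase that comes to 14.3 kcal/mol. As to the height, the blind forecast of 21.0 kcal/mol for the barrier in free energy (low modes after Grimme, 1 M) above the complex of the two partners at ωB97M-V/def2-TZVP//B3LYP-D3(BJ)/def2-SVP in the gas phase lies 6.7 kcal/mol over the calculated value.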